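What barrier separates a methyl radical from the five-membered ring of this substrate? The step is drawn as `c1cc(cc(c1NC(N1CCN(c2ncnc3c2[cH:5][c:1](-c2ccc(N4CCN(C)CC4)cc2)s3)CC1)=O)F)F.[CH3:7]>>N1(CCN(c2ccc(cc2)[C:1]2[C@@H:5]([CH3:7])c3c(ncnc3N3CCN(CC3)C(Nc3c(F)cc(cc3)F)=O)S2)CC1)C`. The change drawn is an addition of a small carbon radical to a ring carbon of a five-membered aromatic ring.

In the substrate, the five-membered ring holds one sulfur atom and four carbons, and it shares two of those carbons with the fused six-membered ring that bears two nitrogens. C1 is bonded to sulfur and carries the aryl group with the methylpiperazine. C5 carries a hydrogen and stands next to a ring-fusion carbon, whose neighbour in the six-membered ring bears the piperazine urea. One bond forms, C5-C7, and none breaks. C1-C5 becomes single. In the product, C5 carries a hydrogen and the methyl group, while C1, bonded to sulfur, C5 and the aryl group, is drawn as the radical centre.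

How long are C5-C7 and C1-C5 at the saddle point? The computation shows C5-C7 of length 2.29 Å at the transition state and a C1-C5 distance of 1.38 Å in the transition structure. The same ring bond shows a C1-C5 length of 1.35 Å at the path's start and a C1-C5 distance of 1.51 Å at the product end of the path. C5-C7, for its part, shows a C5-C7 separation of 1.54 Å at the product end. This discussion treats addition at C5 alone, and no other ring carbon is compared.

What is the barrier? For the energies, the scale is gas-phase free energy (low modes after Grimme, 1 atm and 298 K), from the separated molecules. Behind both energies and geometries stands a neural network potential, OrbMol v2. The climb comes out as a 15.5 kcal/mol barrier. And where do the products lie? The computation returns a -15.3 kcal/mol reaction energy between the isolated, relaxed molecules of the two sides. The barrier rests on one starting conformer. The potential aims to copy ωB97M-V with def2-TZVPD. A shift fitted to DFT on steps of this kind raised the energy of the separated reactants by four tenths of a kcal/mol.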